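`C[S:5]CC1CCC1.C[CH:9](C)[Br:6]`

What happens to the bonds along the path when this sulfide reacts with this alkyl bromide?

Let us take it slowly and start from what the drawing tells us. Look at the sulfur, S5, in `C[S:5]CC1CCC1`. It is bonded to two carbons, and one of them belongs to a methyl group. The other belongs to a methylene group. That methylene group is attached to a ring of four carbons. Now look at the partner, `C[CH:9](C)[Br:6]`. Its C9 carries two methyl groups, one hydrogen and the bromine, Br6.

Written out in full, the step is `C[S:5]CC1CCC1.C[CH:9](C)[Br:6]>>C[S@+:5](CC1CCC1)[CH:9](C)C.[Br-:6]`.

The step drawn here, read from left to right, is a bimolecular alkylation of a sulfide by an alkyl halide to a sulfonium salt.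

Now compare the two sides of the drawing. S5-C9 is the new bond, and C9-Br6 breaks. On the right, C9 keeps its two methyl groups and its hydrogen, and it carries S5 in the place of Br6. S5 now holds three carbon groups and a formal positive charge. The three groups on S5 are all different, and the drawing gives S5 a defined configuration. Br6 stands alone as a bromide anion with a negative charge. The ring and the methyl groups stay untouched.

Now for the numbers. What follows is electronic energy at B3LYP-D3(BJ)/ma-def2-SVP (with p functions on hydrogen) in a conductor-like polarizable continuum model of acetonitrile wherever nothing else is named, with each barrier counted from the complex of the two partners; the geometries were optimised in that medium too. For the bonds, bond orders are Wiberg bond orders in the IAO basis.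

Keep your eye on S5-C9 and C9-Br6, the two bonds from the drawing, and take a point on the way up. 25% into the stretch of the path in which the bonds change, the electronic energy at B3LYP-D3(BJ)/ma-def2-SVP (with p functions on hydrogen) in a conductor-like polarizable continuum model of acetonitrile stands at 12.2 kcal/mol above the complex of the two partners; S5-C9 is 2.93 Å long (bond order 0.09), C9-Br6 is 2.45 Å long (0.63).

Where does the transition state lie? The transition state lies at 46% of the stretch of the path in which the bonds change, and judged by how far the bond changes have come, the transition state is central.

How high does it stand? The calculation gives a 15.2 kcal/mol barrier in electronic energy above the complex of the two partners at B3LYP-D3(BJ)/ma-def2-SVP (with p functions on hydrogen) in a conductor-like polarizable continuum model of acetonitrile. Beside it stands a 21.4 kcal/mol barrier in electronic energy above the complex of the two partners at ωB97M-V/def2-TZVP//B3LYP-D3(BJ)/ma-def2-SVP (with p functions on hydrogen) in a conductor-like polarizable continuum model of acetonitrile.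

The path runs in one stage.

Turn once more to S5-C9 and C9-Br6, this time on the way down from the transition state. 99% into the stretch of the path in which the bonds change, the electronic energy at B3LYP-D3(BJ)/ma-def2-SVP (with p functions on hydrogen) in a conductor-like polarizable continuum model of acetonitrile stands at 0.9 kcal/mol below the complex of the two partners; S5-C9 is 2.04 Å long (bond order 0.84), C9-Br6 is 3.21 Å long (0.03).

The point at 99% of that stretch is not the path's end: its energy stands 9.6 kcal/mol above the minimum at the product end of the path. The calculation gives a reaction energy of -10.5 kcal/mol in electronic energy between the minima at the two ends of the path at B3LYP-D3(BJ)/ma-def2-SVP (with p functions on hydrogen) in a conductor-like polarizable continuum model of acetonitrile.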